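`[C-:5]#[O+:1].C[C:4](=O)[N:3]=C=O`

Student: How far apart do the two barriers of this step lie, and what margin belongs on a further step of the same kind?

Tutor: Start from the drawing, where an acetyl group and the isocyanate carbon both sit on N3: `[C-:5]#[O+:1].C[C:4](=O)[N:3]=C=O>>C[C:4](=O)[C:5](=[O:1])[N:3]=C=O`. A carbon-carbon bond forms, a carbon-nitrogen bond forms, a carbon-nitrogen bond breaks and a carbon-oxygen triple bond becomes a double bond: this pattern the step shares with the other members of its class, steps that start from two molecules, all from a public data set, all recomputed at one level. In the steps of one class the same bonds change and the same ones share an atom; the members have at most 10 non-hydrogen atoms.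

One molecule is carbon monoxide, with a triple bond between C5 and O1, the formal negative charge on C5 and the formal positive charge on O1. C5 bears no other group. The partner is acetyl isocyanate. Its C4 is the carbonyl carbon of the acetyl group and bears a methyl group and a doubly bonded oxygen. A single bond joins C4 to N3, and N3 is doubly bonded to the isocyanate carbon, which carries the terminal oxygen.

The step places C5 between C4 and N3: C5-C4 forms, C5-N3 forms, and C4-N3 breaks. At the saddle point three of the four labelled atoms form a ring, and the other lies outside it. In the product C5 is a carbonyl carbon with a double bond to O1 and carries no formal charge. The carbonyl carbons C4 and C5 are directly bonded, and the isocyanate nitrogen N3 now stands on C5.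

The two barriers are taken from the separated molecules; one level serves throughout, B3LYP-D3(BJ)/def2-SVP, for geometries and harmonic frequencies too; free energies are for ideal gases at 1 atm each, 298.15 K; in this class two molecules meet at the saddle point. A free energy of activation holds more than the electronic barrier: the changes in zero-point energy and thermal enthalpy, and the entropy change times minus the temperature. This step's barrier: 45.6 kcal/mol in electronic energy, 56.2 kcal/mol in free energy; the correction is +10.6 kcal/mol. Two molecules become one unit at the saddle point, so free motion turns into vibration: the entropy term alone comes to +10.8 kcal/mol. 66 of this class's steps give a median correction of +10.5 kcal/mol; their middle four fifths span +9.5 kcal/mol to +11.4 kcal/mol; the step told here lies inside that range. With only the electronic barrier of a further step in hand: add 10.5 kcal/mol, keep 1.0 kcal/mol as margin; at least four of five counted steps lay inside. For this step the sum is 56.1 kcal/mol, the computed barrier 56.2 kcal/mol: a gap of 0.1 kcal/mol, inside the margin.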